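The reactant is a three-membered ring of one oxygen and two carbons; one ring carbon carries a hydroxyethyl chain, the other is a methylene group.

`OCC[C@@H]1[O:6][CH2:1]1>>[H][H].OCC[C@@H]1[O+:6]=[C-:1]1`

On the product side stand dihydrogen and a ring whose former methylene carbon is drawn with a negative formal charge and a double bond to a positively charged oxygen. As drawn, H1a-H1b forms, C1-H1a breaks and C1-H1b breaks.

Dihydrogen and the ring fragment stay neighbours: where the path ends, the product molecules lie side by side in one complex.

Reactant end of the path, transition state, product end: in that order, the named atoms' IAO charges, at B3LYP-D3(BJ)/def2-SVP, in e: O6 -0.41, -0.34, -0.23; C1 -0.06, -0.08, 0.04; H1a 0.13, 0.20, 0.01; H1b 0.14, -0.02, -0.01.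

H1b is one of the two hydrogens of the ring methylene group, bonded to C1 in the reactant and to H1a in dihydrogen. In the calculation, on the way to the transition state H1b has become more negative by 0.16 e: the largest such shift among the named atoms.

The Wiberg bond orders (IAO basis, at B3LYP-D3(BJ)/def2-SVP) of the bonds that change, again at the reactant end of the path, the transition state and the product end: H1a-H1b 0.00, 0.27, 0.99; C1-H1a 0.94, 0.65, 0.01; C1-H1b 0.94, 0.61, 0.01; C1-O6 0.94, 1.13, 1.49.

The two hydrogens leave the same carbon, C1, and join each other; at the transition state the bonds that form or break have gone through about the same share of their change in bond order: 28% to 36%.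

The synchronicity at the transition state is 0.93: it is counted only over the bonds that form or break (H1a-H1b, C1-H1a and C1-H1b), not over those that only change their order, and 1 would mean that all of them have gone through the same share of their change in bond order.

In the mode that belongs to the single imaginary frequency of 1161i cm-1 at the transition state, H1a-H1b has the largest share of the stretching of the three forming and breaking bonds: 48%.

H1b is the end of two changing bonds, one to carbon and one to the other hydrogen. Added up over the changing bonds that end at one atom, the Wiberg orders at the reactant end of the path, at the transition state and at the product end come to: H1b (H1a-H1b and C1-H1b): 0.94, 0.88, 1.00, at the transition state neither lowest nor highest by as much as 0.10.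

For the release of dihydrogen from the methylene carbon of the ring the calculation gives a barrier in electronic energy above the minimum at the reactant end of the path at ωB97M-V/def2-TZVP//B3LYP-D3(BJ)/def2-SVP in the gas phase that comes to 95.2 kcal/mol.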